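On the board we have `C[C:7]1([CH:6]=O)C[CH:1]1[C:12]#N>>C[C:7]1=[CH:1]C1.N#[C:12][CH:6]=O`, the first reaction, and `C[C:11](C[CH:10](O)[CH2:5][CH3:8])=[O:2]>>C[C:11]1([OH:2])C[CH:10]1O.[CH2:8]=[CH2:5]`, the second reaction. When the cyclopropane with its formyl and cyano groups comes apart into a methylcyclopropene and formyl cyanide, and the open-chain hydroxy ketone comes apart into a cyclopropane diol and ethylene, which of the two has the higher barrier, in electronic energy and in free energy, and by how much?

Let us take the left side of the first reaction slowly. The molecule is a cyclopropane. Its three ring atoms are C7, C1 and one methylene carbon that carries no label. C7 is a ring carbon with no hydrogen on it: it carries a methyl group and the formyl group, whose carbon is C6. C1 carries one hydrogen and the cyano group, whose carbon is C12. The formyl group and the cyano group thus stand on neighbouring ring carbons.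

Now we look across the arrow. On the right the three-membered ring is still there, but both groups have left it, and they stand bonded to each other in a separate molecule. C7-C6 breaks, and C1-C12 breaks. C6-C12 forms, a new bond that joins the formyl carbon directly to the cyano carbon. C7-C1 rises to a double bond. So two bonds break, one forms, and one bond of the ring gains double-bond character. On the right we therefore find a methylcyclopropene: C7 keeps its methyl group, C1 keeps its hydrogen, and the methylene carbon stays in the ring. Beside it stands formyl cyanide, in which C6 still bears its oxygen and its hydrogen and C12 still bears its nitrogen. Now count the bonds to hydrogen on the left: three in the methyl group, two at the methylene carbon, one at C1 and one at C6, seven in all. All seven stand on the right too, and each hydrogen stays on its carbon. The atoms at the changing bonds are four carbons, and at the saddle point C7, C6, C12 and C1 form a ring of four atoms.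

Now the second reaction. Its left side has no ring at all: it is an open chain, a ketone with a hydroxyl group further along. C11 is the carbonyl carbon, O2 is its oxygen, and a methyl group sits on C11. One methylene carbon, unlabelled, links C11 to C10. C10 carries one hydrogen, a hydroxyl group and an ethyl group. The ethyl group's carbons are C5, bonded to C10, and C8, the methyl end, and H8 is one of the three hydrogens on C8.

Across the arrow, the right side shows a three-membered ring made of C11, C10 and the methylene carbon. C10-C11 forms, and that new bond closes the ring. C10-C5 breaks, which sets the two carbons of the ethyl group free. C8-H8 breaks and O2-H8 forms, so H8 ends on the atom that was the carbonyl oxygen. C11-O2 drops to a single bond, and C5-C8 rises to a double bond. Two bonds form, two break, and two more change their bond order. The right side holds ethylene and a cyclopropane with a hydroxyl group on C10 and another on C11, where the methyl group also stays. Twelve bonds to hydrogen stand on the left, three in each methyl group, two at each methylene carbon, one at C10 and one in the hydroxyl group; twelve stand on the right, one of them now on O2. At the saddle point the reacting atoms C10, C11, O2, H8, C8 and C5 form a ring of six atoms.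

Now we hold the two drawings next to each other. Each has six carbon atoms, and each goes from one molecule on the left to two on the right. Each also has a three-membered carbon ring: the first reaction has it on both sides, the second reaction on the right alone. The first reaction keeps its carbonyl group across the arrow, and the second reaction gives its carbonyl group up. A new carbon-carbon double bond appears in each, inside the ring in the first reaction and in the ethylene in the second. The first drawing carries nitrogen and one oxygen, the second drawing two oxygens.

With both drawings on the board, in the second reaction a hydrogen is among the atoms whose bonds form or break, in the first reaction none is; both start from one molecule and end as more than one; the two are paired because their electronic barriers lie within 5.0 kcal/mol, their heavy atoms within three, they share no molecule and are not of one class.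

All barriers here stand at ωB97M-V/def2-TZVP on geometries from B3LYP-D3(BJ)/def2-SVP in the gas phase; each barrier is counted from the minimum at the reactant end of the path. Temperature 298.15 K; zero-point and thermal terms from a frequency calculation at B3LYP-D3(BJ)/def2-SVP.

For the first reaction, in kcal/mol: 99.8 in electronic energy, 96.3 with zero-point energy, 96.3 as an enthalpy, 96.4 as a free energy (harmonic, 1 atm), 96.4 as a free energy (low modes after Grimme, 1 M). The barrier of the second reaction, kind by kind, in kcal/mol: 95.1 (electronic energy), 89.9 (with zero-point energy), 89.6 (enthalpy), 91.0 (free energy, harmonic, 1 atm), 90.6 (free energy, low modes after Grimme, 1 M).

On the left of each arrow stands one molecule. From 1 atm to 1 M neither free-energy barrier moves: in each reaction one species becomes one saddle point. What is left of the last step once the standard state is set aside, 0.0 in the first reaction and -0.4 kcal/mol in the second, is the low modes' treatment after Grimme.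

The first reaction's barrier is the higher in both: by 4.7 kcal/mol in electronic energy and by 5.8 kcal/mol in free energy (low modes after Grimme, 1 M), a gap wider by 1.1 kcal/mol. Zero-point energy changes the first reaction's barrier less the second's by +1.7, the step to enthalpy by +0.3, the step to free energy by -1.3 and the last step by +0.4 kcal/mol: +1.1 kcal/mol in all, from +4.7 kcal/mol in electronic energy to +5.8 kcal/mol in free energy (low modes after Grimme, 1 M); a plus raises the first reaction's barrier against the second's. Of the four steps zero-point energy moves the gap most; that step leads in 81 of every 100 pairs of this kind (a hydrogen at the changing bonds in one reaction alone; both from one molecule to more than one) drawn as this one is, computed alike, in which one step leads at all; the parts of zero-point energy and of the step to free energy have opposite signs. Adding zero-point energy moves the second reaction's barrier by -5.2 and the first reaction's by -3.5 kcal/mol: the second reaction's step is the lower by 1.7 kcal/mol.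

The bond to watch is C8-H8, on the methyl end of the ethyl group that hangs from C10 in the second reaction. In the calculation, above 2,500 cm-1 the first reaction has seven modes in the reactant and seven at the saddle point, the second twelve and eleven; in both the first count equals the number of bonds to hydrogen atoms; in the second reaction one bond to hydrogen breaks, C8-H8, and one such mode is missing at the saddle point; in the first reaction none breaks and none is missing. For the bonds to hydrogen in both drawings and for everything else, the modes above 2,500 cm-1 move the first reaction's barrier by -0.1 and the second's by -3.5 kcal/mol: the second reaction's part is the lower by 3.4 kcal/mol; all other modes together move the first's by -3.4 and the second's by -1.7 kcal/mol. For our pair, where the second reaction hands H8 from C8 to O2, the zero-point step is the lower where a hydrogen is among the atoms whose bonds form or break, as in 82 of 100 pairs of this kind; here every pair of the kind is counted, whichever step leads, and only the two zero-point steps are compared. The modes above 2,500 cm-1 are the stretches of the bonds to hydrogen; in the second reaction the hydrogen whose bond breaks has no such stretch at the saddle point, and that stretch's zero-point energy comes off the barrier; the modes above 2,500 cm-1 put 3.4 kcal/mol between the two zero-point steps, and all other modes together take back 1.7 kcal/mol of it.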